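`CC(=O)[N-:3][N+:7](C)=[CH2:1].N#CC[C:2]#[CH:9]>>CC(=O)[N:3]1[N:7](C)[CH2:1][C:2](CC#N)=[CH:9]1`

`CC(=O)[N-:3][N+:7](C)=[CH2:1].Fc1cccc([C:2]#[CH:9])c1>>CC(=O)[N:3]1[N:7](C)[CH2:1][C:2](c2cccc(F)c2)=[CH:9]1`

Read from left to right, both reactions drawn here are of one class: each is a 1,3-dipolar cycloaddition of an azomethine imine to an alkyne.

What stays the same in the cyanomethyl member and the 3-fluorophenyl member is the azomethine imine. It has an acetyl group on N3, and N3 is bonded to N7. N7 carries a methyl group and a double bond to the methylene carbon C1. As drawn, N3 bears the negative formal charge and N7 the positive one. The other partner in each member is a terminal alkyne: C9 is the end carbon and carries a hydrogen, and C2 is the inner carbon, joined to C9 by the triple bond.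

In both members two bonds form, C1-C2 and N3-C9, and no bond is drawn as breaking. C1-N7 drops to a single bond, and C2-C9 ends as a double bond. The formal charges on N3 and N7 are gone from the drawn products.

The one group that changes sits on C2, an atom that gains a bond. In the cyanomethyl member, C2 carries a methylene carbon that bears a cyano group. In the 3-fluorophenyl member, C2 carries a benzene ring directly, with a fluorine at the meta position of that ring.

Each product is a five-membered ring containing two bonded nitrogens, one with the acetyl group and one with the methyl group, plus a ring methylene and a carbon-carbon double bond. The changed group stays on that double bond.

Each structure is optimised at B3LYP-D3(BJ)/def2-SVP, and the harmonic frequencies are computed on it at the same level; the numbers compared are barriers at B3LYP-D3(BJ)/def2-SVP in the gas phase; the two barriers have the same kind of zero: the separated molecules; which barrier is the lower is said only for gaps over 1.0 kcal/mol; for the free energies every molecule counts as an ideal gas at 1 atm and 298.15 K; at the saddle point the two molecules move as one: of two molecules' translation and rotation only one molecule's is left, and the free energy counts that loss where the electronic energy does not.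

In electronic energy the calculation gives 6.1 kcal/mol for the cyanomethyl member and 7.6 kcal/mol for the 3-fluorophenyl member, a gap of 1.5 kcal/mol with the cyanomethyl member as the lower.

In free energy one finds a barrier of 19.8 kcal/mol for the cyanomethyl member and of 20.9 kcal/mol for the 3-fluorophenyl member: the cyanomethyl member has the lower barrier, by 1.1 kcal/mol.

With the change of the kind of energy the cyanomethyl member's barrier moves by +13.7 kcal/mol and the 3-fluorophenyl member's by +13.3 kcal/mol; the gap, the 3-fluorophenyl member's barrier less the cyanomethyl member's, goes from +1.5 kcal/mol to +1.1 kcal/mol: a move of 0.4 kcal/mol.

Across 147 counted pairs of 168 reactions in this class, 13.7 kcal/mol is the median size of a barrier's move and 0.6 kcal/mol that of a gap's; eight of ten gaps move by 1.0 kcal/mol or less; of the 103 pairs whose gap is called in electronic energy, the order in free energy is the same in 92, the reverse in none and too close to call in 11; this pair is among those counted.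

For a further pair of this class, the estimate of the gap in free energy is the gap in electronic energy, to within 1.0 kcal/mol in eight cases of ten; against a gap's 0.6 kcal/mol, a barrier's own median move is 13.7 kcal/mol: twice as much or more; how true the harmonic treatment is lies outside these numbers.

This pair's own move of the gap, 0.4 kcal/mol, lies within the 1.0 kcal/mol that covers eight cases of ten; the order of the two holds, with the cyanomethyl member the lower in electronic energy as in free energy.

How often such an estimate holds was counted on some computed cases of the class; for further cases it may hold less often.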